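Look with me at one step, as structures and nothing else: `COC(C[S:4]C)OC.[CH3:9][Br:2]>>COC(C[S@+:4](C)[CH3:9])OC.[Br-:2]`. The forecaster thought of the sulfur as a soft and polarizable nucleophile and of the methyl carbon as an easy target. As drawn, from left to right, this step is a bimolecular alkylation of a sulfide by an alkyl halide to a sulfonium salt. Partner A is `COC(C[S:4]C)OC`, which bears S4, and partner B is `[CH3:9][Br:2]`, which bears Br2 and C9.

Now read what is drawn. In partner A, S4 is bonded to a methyl group and to a methylene, and that methylene is bonded to a carbon bearing two methoxy groups. In partner B, C9 is a methyl carbon bonded to Br2. On the right of the arrow, S4 bears three carbons and a positive charge, and Br2 stands alone as bromide. Two bonds change: S4-C9 forms and C9-Br2 breaks.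

What can you say from these drawings alone? Follow the reasoning of the forecaster, one question at a time. The forecaster reasoned that the acetal would exert only a mild inductive pull on sulfur through the methylene. It reasoned that this pull should dampen the nucleophile slightly and leave the course of the reaction alone. The forecaster argued that charge would arise from neutral partners and that a polar medium should stabilise the transition state.

What height of barrier comes out of that? The forecaster judged the height against other neutral sulfides and methyl halides in a polar medium. The forecaster concluded with one figure above the complex of the two partners.

What about the lengths at the transition state? The forecaster pictured S4-C9 stretched well beyond its final length. C9-Br2 should be clearly elongated from its starting length. Each would get a figure of its own.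

And the look of the transition state? The forecaster assumed that charge separation would be only partly developed and that making and breaking would be roughly balanced. The forecaster concluded that the transition state would be central.

Now turn to the calculation, and take it one item at a time. Along the path the bonds change in one stage. Take the forming bond from its finish: the path ends with S4-C9 at 1.81 Å at the product end of the path. The saddle point itself has S4-C9 at 2.43 Å at the transition state. The forecast of 2.30 Å for S4-C9 was 0.13 Å too short, which counts as a hit.

Go on to the breaking bond, and you begin with C9-Br2 at 1.97 Å at the reactant end of the path. The optimised saddle point has C9-Br2 at 2.46 Å at the transition state. The forecast of 2.42 Å for C9-Br2 was 0.04 Å too short, which counts as a hit.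

Lengths are one yardstick, and you need a second one now: charges are IAO charges and bond orders are Wiberg bond orders in the IAO basis, at B3LYP-D3(BJ)/ma-def2-SVP (with p functions on hydrogen). In those terms the saddle point shows a bond order of 0.41 for S4-C9 at the transition state and a bond order of 0.50 for C9-Br2. S4-C9 has made 41% of its change in bond order, and C9-Br2 has made 50% of its change in bond order. The two forming and breaking bonds have made 46% of their change in bond order on average. Where on the path does that place the saddle point? The blind forecast that the transition state would be central holds: the transition state is central.

Now the atoms, one end of the story beside the other. The path opens with S4 with a charge of 0.04 e at the reactant end of the path, C9 with a charge of -0.41 e and Br2 with a charge of -0.12 e. The saddle point has S4 with a charge of 0.30 e at the transition state, C9 with a charge of -0.31 e and Br2 with a charge of -0.60 e. Counted by partners, partner A has given up 0.34 e of charge at the transition state, and partner B has taken up 0.34 e of charge at the transition state. Which pair of frontier orbitals lies closer? The gap from the HOMO of partner B to the LUMO of partner A at B3LYP-D3(BJ)/ma-def2-SVP (with p functions on hydrogen), 8.1 eV, is larger than the gap from the HOMO of partner A to the LUMO of partner B at B3LYP-D3(BJ)/ma-def2-SVP (with p functions on hydrogen), 5.8 eV.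

What does the climb cost, and which partner pays? You need the convention for energies at this point: energies are given in electronic energy at ωB97M-V/def2-TZVP//B3LYP-D3(BJ)/ma-def2-SVP (with p functions on hydrogen) in a conductor-like polarizable continuum model of acetonitrile, unless something else is named, and a barrier is counted from the complex of the two partners; the geometries were optimised in that medium too. Look at each partner on its own, brought into its transition-state shape. The electronic distortion energy of partner A at B3LYP-D3(BJ)/ma-def2-SVP (with p functions on hydrogen) in a conductor-like polarizable continuum model of acetonitrile, 0.3 kcal/mol, is smaller than that of partner B, 21.3 kcal/mol. Set the two distorted partners side by side and the calculation has an electronic interaction energy of -10.8 kcal/mol between the two distorted partners at the transition state at B3LYP-D3(BJ)/ma-def2-SVP (with p functions on hydrogen) in a conductor-like polarizable continuum model of acetonitrile.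

What is the surrounding continuum worth? Going from the gas phase to a conductor-like polarizable continuum model of acetonitrile at B3LYP-D3(BJ)/ma-def2-SVP (with p functions on hydrogen), both on the geometries optimised in a conductor-like polarizable continuum model of acetonitrile, in electronic energy, lowers the barrier, counted from the separated molecules, by 8.9 kcal/mol. Two further continua stand beside it. Going from the gas phase to a conductor-like polarizable continuum model of dichloromethane at B3LYP-D3(BJ)/ma-def2-SVP (with p functions on hydrogen), both on the geometries optimised in a conductor-like polarizable continuum model of acetonitrile, in electronic energy, lowers the barrier, counted from the separated molecules, by 7.8 kcal/mol. Going from the gas phase to a conductor-like polarizable continuum model of water at B3LYP-D3(BJ)/ma-def2-SVP (with p functions on hydrogen), both on the geometries optimised in a conductor-like polarizable continuum model of acetonitrile, in electronic energy, lowers the barrier, counted from the separated molecules, by 9.1 kcal/mol.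

And the whole step, from one end to the other? Next comes a -8.4 kcal/mol reaction energy in electronic energy between the minima at the two ends of the path at ωB97M-V/def2-TZVP//B3LYP-D3(BJ)/ma-def2-SVP (with p functions on hydrogen) in a conductor-like polarizable continuum model of acetonitrile.

One question is left: how high is the barrier itself, level by level? The barrier in electronic energy above the complex of the two partners in a conductor-like polarizable continuum model of acetonitrile, always with the saddle point and the minima on both sides as optimised at B3LYP-D3(BJ)/ma-def2-SVP (with p functions on hydrogen), comes to 13.1 kcal/mol at B3LYP-D3(BJ)/ma-def2-SVP (with p functions on hydrogen), 12.6 kcal/mol at B3LYP-D3(BJ)/def2-TZVP, 17.7 kcal/mol at M06-2X/def2-TZVP, 14.9 kcal/mol at PBE0-D3(BJ)/def2-TZVP and 18.5 kcal/mol at ωB97M-V/def2-TZVP. The blind forecast of 22.0 kcal/mol for the barrier in electronic energy above the complex of the two partners at ωB97M-V/def2-TZVP//B3LYP-D3(BJ)/ma-def2-SVP (with p functions on hydrogen) in a conductor-like polarizable continuum model of acetonitrile was 3.5 kcal/mol too high.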